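`C[C:3]1=[CH:2][C:9]1(C)[CH:4](C)[CH3:6]`

Which bonds must be made and broken among C2, C4, C6, C9 and H6? Read them off the reaction as drawn: `C[C:3]1=[CH:2][C:9]1(C)[CH:4](C)[CH3:6]>>C[C:3]1=[C:9](C)[CH2:2]1.C[CH:4]=[CH2:6]`. A class here gathers steps in which the same bonds change; in this step a carbon-hydrogen bond forms, a carbon-carbon bond breaks, a carbon-hydrogen bond breaks, two carbon-carbon single bonds become double bonds and a carbon-carbon double bond becomes a single bond; its fellow members are steps that start from one molecule, from two public data sets, recomputed here. In the steps of one class the same bonds change and the same ones share an atom; the members have at most 10 non-hydrogen atoms.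

What is the starting molecule, then? You have a cyclopropene: a three-membered ring of C2, C3 and C9, with its double bond at C3-C2. C2 carries one hydrogen and C3 carries a methyl group. C9 is the saturated ring carbon, and it bears a methyl group and an isopropyl group, attached through C4. C4 has one hydrogen, a methyl group and C6, the other methyl carbon of the isopropyl group, and H6 is one of the three hydrogens on C6.

What happens at these atoms? C6-H6 breaks and C2-H6 forms, which moves H6 from the side chain onto the ring. C4-C9 breaks, and that separates the side chain from the ring. C4-C6 rises to a double bond, C3-C9 rises to a double bond, and C3-C2 drops to a single bond.

You end with two molecules. One is propene, `[CH2:6]=[CH:4]C`, with C6 as its methylene end and C4 bearing one hydrogen and a methyl group. The other is a new cyclopropene, `C[C:3]1=[C:9](C)[CH2:2]1`, with a methyl group on each carbon of its double bond and two hydrogens on C2, H6 among them.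

The two barriers are taken from the minimum at the reactant end of the path; one level serves throughout, B3LYP-D3(BJ)/def2-SVP, for geometries and harmonic frequencies too; free energies are for an ideal gas at 1 atm, 298.15 K; in this class one molecule passes through the saddle point. To reach a free energy of activation the electronic barrier is corrected for zero-point energy, for thermal enthalpy and, through minus the temperature times its change, for entropy. In electronic energy the barrier is 55.2 kcal/mol, in free energy 51.8 kcal/mol: this step's correction comes to -3.4 kcal/mol. 41 steps of the class are counted: their median correction is -3.9 kcal/mol, and four of five run from -5.4 kcal/mol to -2.7 kcal/mol; this step's correction lies inside that range. With only the electronic barrier of a further step in hand: take off 3.9 kcal/mol, keep 1.5 kcal/mol as margin; at least four of five counted steps lay inside. What the median correction gives here, 51.3 kcal/mol, misses the computed 51.8 kcal/mol by 0.5 kcal/mol: inside the margin. This step's electronic barrier is better taken from ωB97M-V/def2-TZVP, which on the same geometries gives 62.4 kcal/mol.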